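Which bonds have to be made and broken between the labelled atoms here? You read them off the reaction as drawn: `C=C/[CH:5]=[N+:2](/C)[O-:6].FC(F)(F)[N:1]=[CH2:9]>>C=C[C@H:5]1[N:2](C)[O:6][CH2:9][N:1]1C(F)(F)F`. As drawn, from left to right, this step is a 1,3-dipolar cycloaddition of a nitrone to an imine.

Take the left side one molecule at a time. One is the nitrone: C5 carries one hydrogen and a vinyl group, and it is doubly bonded to N2. N2 bears the methyl group and a formal positive charge, and O6, singly bonded to N2, bears the formal negative charge. The other is the imine, with the trifluoromethyl group on N1 and a methylene end at C9. What has to be made? C5-N1 forms, and O6-C9 forms. What has to give way? C5-N2 drops to a single bond, and N1-C9 drops to a single bond. Where do you end up? You have a five-membered ring of C5, N2, O6, C9 and N1, with no formal charges on it. In this product C5 is a stereocentre, drawn with one configuration.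

A solvent model enters by single points alone, on the geometries optimised in the gas phase; the barriers told here are electronic energies, all at B3LYP-D3(BJ)/def2-SVP; each barrier stands above the separated molecules. For this step a barrier of 5.6 kcal/mol in a conductor-like polarizable continuum model of acetonitrile stands beside one of 3.9 kcal/mol in the SMD (solvation model based on density) continuum model of acetonitrile: the change of model shifts the barrier by -1.7 kcal/mol. With 65 steps of this class counted, the barrier shifts by a median of -1.1 kcal/mol, in eight of ten steps by -1.7 kcal/mol to -0.6 kcal/mol; this step is one of the counted; it lies at the lower edge of that span. For a further step that belongs to this class, take 1.1 kcal/mol off the value in the conductor-like model of acetonitrile, and the result estimates that step's barrier in the SMD model of acetonitrile; the margin on that is 0.6 kcal/mol (so far does the span reach from its median); the margin takes up the spread of the shift: how near a continuum model comes to a real solvent is another matter; with 0.6 kcal/mol of margin on 1.1 kcal/mol, eight cases of ten share the sign of the shift, while its size runs from -1.7 kcal/mol to -0.6 kcal/mol. Worked through for this step, 5.6 kcal/mol less 1.1 kcal/mol equals 4.5 kcal/mol; in the SMD model of acetonitrile the calculation finds 3.9 kcal/mol, and that leaves 0.6 kcal/mol, inside the margin; without the 1.1 kcal/mol of the rule the gap is 1.7 kcal/mol.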